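`CC(=O)[C:7]#[N+:5][O-:1].CS(=O)(=O)[C:3](C)=[CH2:4]`

C7 carries an acetyl group and is triple-bonded to N5, and N5 is bonded to O1, with a formal positive charge on N5 and a formal negative charge on O1: this partner is a nitrile oxide. C3 carries a methyl group and a methylsulfonyl group and is double-bonded to C4, a methylene end with two hydrogens and nothing else. The reaction as drawn is `CC(=O)[C:7]#[N+:5][O-:1].CS(=O)(=O)[C:3](C)=[CH2:4]>>CC(=O)[C:7]1=[N:5][O:1][C@@:3](C)(S(C)(=O)=O)[CH2:4]1`.

Which new bonds does the drawing ask for? Reading the labels across the arrow, C7 meets C4 and O1 meets C3. So C7-C4 forms and O1-C3 forms, and two bonds form in this step.

Which end of the alkene goes to which end of the nitrile oxide? O1 ends up on C3, the carbon with the methyl and methylsulfonyl groups. The methylene carbon C4 ends up on C7, the carbon with the acetyl group. C4 thus stands between the two substituted carbons on one side of the new skeleton, and N5 and O1 stand between them on the other.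

What becomes of the multiple bonds? C4-C3 drops to a single bond. C7-N5 is drawn triple on the left of the arrow and double on the right. Neither formal charge remains in the drawn product.

What does the product look like? It is `CC(=O)[C:7]1=[N:5][O:1][C@@:3](C)(S(C)(=O)=O)[CH2:4]1`, with a five-membered ring that runs C7, N5, O1, C3, C4 and back to C7. The acetyl group stays on C7, outside the ring. C3 now bears four different groups: O1, C4, the methyl group and the methylsulfonyl group. No bond inside the acetyl group or the methylsulfonyl group changes as drawn.

What do the reacting atoms form on the way? At the saddle point they form a ring of five atoms.

Each number in a solvent rests on single points at the gas-phase geometries, in electronic energy at B3LYP-D3(BJ)/def2-SVP, and is set against the gas phase; the barrier is counted from the complex of the two partners; up to 0.5 kcal/mol counts as about the same.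

The calculation finds a barrier of 16.1 kcal/mol in the gas phase.

Acetonitrile lowers the barrier by 2.7 kcal/mol in the conductor-like model and lowers it by 3.1 kcal/mol in SMD.

Toluene lowers the barrier by 1.4 kcal/mol in the conductor-like model and lowers it by 1.1 kcal/mol in SMD.

Of the two solvents in the conductor-like model, acetonitrile gives the lower barrier, by 1.3 kcal/mol.

Charges are IAO charges.

The labelled atoms are C7, N5 and O1 of the nitrile oxide and C3 and C4 of the alkene; at them C7-C4 and O1-C3 form, C4-C3 drops to a single bond, and C7-N5 goes from triple to double as drawn.

The labelled atoms bear 0.13 e less charge, whatever its sign, at the transition state than at the reactant end of the path.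

Take 100 steps computed alike whose labelled atoms bear over 0.10 e less charge, signs aside, at the transition state: acetonitrile in the conductor-like model lowers the barrier in 31 of them, leaves it about the same in 36 and raises it in 33; this step is among the 31 with the lower barrier; in SMD acetonitrile lowers this step's barrier.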